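An amine oxide group and an acetoxy group sit on neighbouring carbons in the reaction `CC(=O)O[CH2:5][C:1]1([N+:9](C)(C)[O-:7])CCC1>>CC(=O)O[CH:5]=[C:1]1CCC1.C[N:9](C)[OH:7]`.

The step drawn here, read from left to right, is a Cope elimination.

What does the left side hold? The reactant `CC(=O)O[CH2:5][C:1]1([N+:9](C)(C)[O-:7])CCC1` contains a four-membered carbon ring. One ring carbon, C1, bears N9, and N9 has a positive formal charge, two methyl groups and O7, which has a negative formal charge. C5 is a methylene carbon outside the ring, joined to C1. It bears the ester oxygen of the acetoxy group, H5 and a second hydrogen.

What does the right side hold? It holds two separate molecules. The first, `CC(=O)O[CH:5]=[C:1]1CCC1`, is an enol ester in which C5 carries the acetoxy oxygen and one hydrogen. The second, `C[N:9](C)[OH:7]`, is dimethylhydroxylamine, a neutral molecule in which N9 bears two methyl groups and O7, and O7 bears the former H5.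

Which bonds change? H5 passes from C5 to O7: H5-O7 forms and H5-C5 breaks. C1-N9 breaks as well, and this parts the nitrogen from the carbon skeleton. C5-C1 rises to a double bond. The formal charges on N9 and O7 are gone from the product side.

The energies are electronic, in the gas phase; the geometries come from B3LYP-D3(BJ)/def2-SVP and stay the same at both levels; each reaction energy is taken between the separate, relaxed molecules of the two sides.

This step's reaction energy reads -1.9 kcal/mol at B3LYP/def2-SVP and 9.5 kcal/mol at B3LYP-D3(BJ)/def2-SVP, a shift of +11.4 kcal/mol; the two levels give the reaction energy opposite signs.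

Over 81 counted steps of this class, the median shift is +8.3 kcal/mol and eight of ten fall between +6.8 kcal/mol and +10.5 kcal/mol; among those counted, this step lies over that span.

As to a further step of the class, its reaction energy at B3LYP/def2-SVP plus 8.3 kcal/mol stands for the one at B3LYP-D3(BJ)/def2-SVP, with a margin of 2.2 kcal/mol, as far as that span reaches from the median; that margin is on the change of level alone.

This step by the rule: -1.9 kcal/mol plus 8.3 kcal/mol comes to 6.4 kcal/mol; the calculation at B3LYP-D3(BJ)/def2-SVP has 9.5 kcal/mol; the difference, 3.1 kcal/mol, is outside the margin; if the 8.3 kcal/mol is left out, the gap comes to 11.4 kcal/mol.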